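Start with what you can read off the drawing: `CS(=O)(=O)[C:8]([CH:2]=[CH2:5])=[CH2:7].C1COC([CH:6]=[O:4])O1>>CS(=O)(=O)[C:8]1=[CH:2][CH2:5][C@H:6](C2OCCO2)[O:4][CH2:7]1`. What sits next to the reacting atoms? On the left, a methylsulfonyl group stands on C8, which also carries the methylene end C7. C8 is joined to C2, and C2 carries the methylene end C5. In the second molecule, the aldehyde carbon C6 is doubly bonded to O4 and carries a dioxolane ring. Which bonds must change? C5-C6 forms and C7-O4 forms, and a six-membered ring closes. C2-C8 rises to a double bond; C5-C2 drops to a single bond, C8-C7 drops to a single bond and C6-O4 drops to a single bond.

The step drawn here, read from left to right, is a hetero-Diels-Alder reaction of a diene with a heterodienophile.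

How high should the barrier be? The forecaster reasoned that the sulfonyl group would withdraw electron density from the diene and weaken its donation into the carbonyl. It thought the carbonyl would be a weak electrophile without acid activation. The forecaster concluded that the barrier would lie above that of a thermal all-carbon cycloaddition. And the reaction energy? The forecaster reasoned that trading one carbon-oxygen pi bond and one carbon-carbon pi bond for two new single bonds would be favourable. It expected less gain than in an all-carbon case because the carbonyl pi bond would be strong. It expected a clearly exothermic reaction short of a dramatic one.

Now to the calculation, where the level is ωB97M-V/def2-TZVP//B3LYP-D3(BJ)/def2-SVP in the gas phase, the energies are given in electronic energy and a barrier is counted from the separated molecules, unless something else is named. The saddle point stands at a 15.9 kcal/mol barrier at ωB97M-V/def2-TZVP//B3LYP-D3(BJ)/def2-SVP in the gas phase, in electronic energy, above the separated molecules. The blind forecast of 27.0 kcal/mol for the barrier in electronic energy above the separated molecules at ωB97M-V/def2-TZVP//B3LYP-D3(BJ)/def2-SVP in the gas phase lies 11.1 kcal/mol over the calculated value.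

Is that the only number you can quote for this saddle point? Zero-point energy is the energy of vibration that a molecule keeps even in its lowest state. Include that term and you have an 18.0 kcal/mol barrier at ωB97M-V/def2-TZVP//B3LYP-D3(BJ)/def2-SVP in the gas phase, in electronic energy with zero-point energy, above the separated molecules. What about enthalpy? There you read a 17.0 kcal/mol barrier at ωB97M-V/def2-TZVP//B3LYP-D3(BJ)/def2-SVP in the gas phase, in enthalpy, above the separated molecules. And free energy? The same saddle point now stands at a 32.3 kcal/mol barrier at ωB97M-V/def2-TZVP//B3LYP-D3(BJ)/def2-SVP in the gas phase, in free energy (harmonic, 1 atm), above the separated molecules. Change the treatment of the low modes, and the figure is a 32.7 kcal/mol barrier at ωB97M-V/def2-TZVP//B3LYP-D3(BJ)/def2-SVP in the gas phase, in free energy (low modes after Grimme, 1 atm), above the separated molecules. Move to the other standard state, and you have a 30.4 kcal/mol barrier at ωB97M-V/def2-TZVP//B3LYP-D3(BJ)/def2-SVP in the gas phase, in free energy (harmonic, 1 M), above the separated molecules. Make both changes, and you arrive at a 30.8 kcal/mol barrier at ωB97M-V/def2-TZVP//B3LYP-D3(BJ)/def2-SVP in the gas phase, in free energy (low modes after Grimme, 1 M), above the separated molecules.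

Where does the step lead? The path ends with a -27.1 kcal/mol reaction energy at ωB97M-V/def2-TZVP//B3LYP-D3(BJ)/def2-SVP in the gas phase, in electronic energy, between the minima at the two ends of the path. The geometry method gives a -23.1 kcal/mol reaction energy at B3LYP-D3(BJ)/def2-SVP in the gas phase, in electronic energy, between the minima at the two ends of the path. The calculation also yields a -34.9 kcal/mol reaction energy at ωB97M-V/def2-TZVP//B3LYP-D3(BJ)/def2-SVP in the gas phase, in electronic energy, between the separate, relaxed molecules of the two sides. The blind forecast of -20.0 kcal/mol for the reaction energy in electronic energy between the separate, relaxed molecules of the two sides at ωB97M-V/def2-TZVP//B3LYP-D3(BJ)/def2-SVP in the gas phase lies 14.9 kcal/mol over the calculated value.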